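`CC(C)O[C:5]1=[CH:7][CH:6]=[CH:4][C@H:8]1[SiH3:9]`

Which neighbour of C8 receives the silyl group in `CC(C)O[C:5]1=[CH:7][CH:6]=[CH:4][C@H:8]1[SiH3:9]`: C5, which carries the isopropoxy group, or C4, which carries a hydrogen?

The ring of this molecule has five carbon atoms. C8 carries the silyl group and a hydrogen and is joined to both C5 and C4. The two ring double bonds are C5-C7 and C6-C4.

What does each choice do to the bonds? Path 2 sends the silyl group to C5: `CC(C)O[C:5]1=[CH:7][CH:6]=[CH:4][C@H:8]1[SiH3:9]>>CC(C)O[C@:5]1([SiH3:9])[CH:7]=[CH:6][CH:4]=[CH:8]1`. Si9-C8 breaks and Si9-C5 forms. C8-C4 and C7-C6 rise to double bonds, and C5-C7 and C6-C4 drop to single bonds. C5 ends with four single bonds, to the oxygen, to silicon, to C7 and to C8.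

Path 1 sends the silyl group to C4: `CC(C)O[C:5]1=[CH:7][CH:6]=[CH:4][C@@H:8]1[SiH3:9]>>CC(C)O[C:5]1=[CH:8][C@@H:4]([SiH3:9])[CH:6]=[CH:7]1`. The reactant drawn here is the mirror image of the one drawn earlier, but either enantiomer can take either path. Si9-C8 breaks here as well, and Si9-C4 forms. C8-C5 and C6-C7 rise to double bonds, and C4-C6 and C7-C5 drop to single bonds. C4 ends with four single bonds, to its hydrogen, to silicon, to C6 and to C8, and C5 stays doubly bonded, with C8 as its new partner in place of C7. The two paths share the bond that breaks. They differ in the bond that forms and in where the double bonds end up.

How far has each bond come at the transition state of path 2? Bond orders are Wiberg bond orders in the IAO basis, at B3LYP-D3(BJ)/def2-SVP. In the computed structure, Si9-C5 stands at 58% of its change in bond order at the transition state of path 2, and Si9-C8 stands at 60% of its change in bond order.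

And at the transition state of path 1, with C4 as the receiving carbon? For this path the calculation finds that Si9-C4 stands at 53% of its change in bond order at the transition state of path 1, and Si9-C8 stands at 50% of its change in bond order.

What barrier does each path have? The setting, unless another is named: electronic energy, ωB97M-V/def2-TZVP//B3LYP-D3(BJ)/def2-SVP, the gas phase, with a barrier measured from the reactant at its lowest located minimum. In the calculation, going from path 2 to path 1 lowers the barrier in electronic energy above the reactant at its lowest located minimum at ωB97M-V/def2-TZVP//B3LYP-D3(BJ)/def2-SVP in the gas phase by 3.9 kcal/mol, from 19.2 kcal/mol to 15.3 kcal/mol. On these two barriers, path 1 is favoured over path 2, of the paths computed.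

What sets the two transition states apart? The place on the path comes up for a start, and the transition state is central in both paths. How far have the two reacting bonds gone on average? Here the mean share of their change in bond order that the two forming and breaking bonds have made at the transition state of path 1, 52%, is smaller than that at the transition state of path 2, 59%. The bond that both paths break can be set beside itself, and the share of its change in bond order that Si9-C8 has made at the transition state of path 2, 60%, is larger than that at the transition state of path 1, 50%. How evenly do the forming and the breaking bond keep pace on each path? On that count, the synchronicity at the transition state of path 2, 0.99, and that at the transition state of path 1, 0.97, are about the same.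

What about the ends of the two paths? Path 2 ends at `CC(C)OC1([SiH3])C=CC=C1`, with both groups on one ring carbon, and path 1 ends at `CC(C)OC1=C[C@@H]([SiH3])C=C1`, with the isopropoxy group and the silyl group on separate ring carbons. Set side by side, the reaction energy in electronic energy between the reactant and the product, each at its lowest located minimum at ωB97M-V/def2-TZVP//B3LYP-D3(BJ)/def2-SVP in the gas phase on path 1, 0.0 kcal/mol, is lower than that on path 2, 11.0 kcal/mol.

A second pair of barriers stands beside the first: the barrier in electronic energy above the reactant at its lowest located minimum at B3LYP-D3(BJ)/def2-SVP in the gas phase on path 1, 16.9 kcal/mol, is lower than that on path 2, 20.9 kcal/mol.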